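Question: for the step `[CH:6]#[N+:9][S-:1].C[C:7](C)=[CH:2]OC(F)(F)F>>C[C:7]1(C)[S:1][N:9]=[CH:6][C@@H:2]1OC(F)(F)F`, which bonds change, how far have they come at the transition state, and how high is the barrier?

C2 carries the trifluoromethoxy group through its oxygen, along with one hydrogen. C7 carries two methyl groups, and C2 and C7 share the double bond. In the other molecule, C6 bears one hydrogen and is triple-bonded to N9. N9 carries the positive formal charge and is bonded to S1, which carries the negative one. Partner A is `[CH:6]#[N+:9][S-:1]`, which bears S1, C6 and N9, and partner B is `C[C:7](C)=[CH:2]OC(F)(F)F`, which bears C2 and C7.

As drawn, from left to right, this step is a 1,3-dipolar cycloaddition of a nitrile sulfide to an alkene.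

Two bonds form, C6-C2 and S1-C7. C2-C7 drops to a single bond, and C6-N9 drops to a double bond. The product as drawn holds a five-membered ring.

The forecaster reasoned that carbon-sulfur bonds were long and sulfur was polarizable, so S1-C7 should stay long at the transition state. It expected C6-C2 to be shorter there, since that bond would be shorter in the product. The forecaster reasoned that C6 and the oxygen-bearing C2 would engage most strongly first, with the sulfur end lagging. It thought the two methyl groups on C7 would push sulfur away and add to that lag. For the barrier, the forecaster reasoned that bringing two molecules together would add a free-energy cost to the electronic barrier. It judged that the crowding at C7 and the trifluoromethoxy group would raise the barrier somewhat.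

What does the saddle point look like? The optimised structure has 2.17 Å for C6-C2 and 2.90 Å for S1-C7 at the transition state. The forecast of 2.20 Å for C6-C2 came out 0.03 Å too long, which counts as a hit. The forecast of 2.60 Å for S1-C7 came out 0.30 Å too short. For comparison, the product end of the path has a C6-C2 distance of 1.51 Å at the product end of the path and an S1-C7 distance of 1.88 Å.

How far has each bond come? Bond orders are Wiberg bond orders in the IAO basis and charges are IAO charges, at B3LYP-D3(BJ)/def2-SVP. C6-C2 has made 31% of its change in bond order at the transition state, and S1-C7 has made 24% of its change in bond order. The two multiple bonds of the starting molecules stand at a C6-N9 bond order of 2.23 and a C2-C7 bond order of 1.56. The two forming bonds have made 28% of their change in bond order on average, and this is an early transition state. Along the path the bonds change in one stage. Regarding the relative progress of the two new bonds, the blind forecast that C6-C2 would be further along than S1-C7 at the transition state has the numbers leaning in its favour: they put C6-C2 ahead, though not by enough on every measure for a firm call.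

What remains is the energy, and one convention applies to it: barriers are counted from the separated molecules; unless something else is named they are given in free energy (harmonic, 1 M), in the gas phase, at ωB97M-V/def2-TZVP//B3LYP-D3(BJ)/def2-SVP. What does it cost to bend each partner into shape? In the calculation, the electronic distortion energy of partner B at B3LYP-D3(BJ)/def2-SVP in the gas phase, 9.0 kcal/mol, is smaller than that of partner A, 14.0 kcal/mol. Once bent, the two partners meet with an electronic interaction energy of -14.6 kcal/mol between the two distorted partners at the transition state at B3LYP-D3(BJ)/def2-SVP in the gas phase.

For the step as a whole, the calculation arrives at a 23.7 kcal/mol barrier in free energy (harmonic, 1 M) above the separated molecules at ωB97M-V/def2-TZVP//B3LYP-D3(BJ)/def2-SVP in the gas phase. The blind forecast of 22.0 kcal/mol for the barrier in free energy (harmonic, 1 M) above the separated molecules at ωB97M-V/def2-TZVP//B3LYP-D3(BJ)/def2-SVP in the gas phase came out 1.7 kcal/mol too low, which counts as a hit. The step ends with a reaction energy of -34.5 kcal/mol in free energy (harmonic, 1 M) between the separate, relaxed molecules of the two sides at ωB97M-V/def2-TZVP//B3LYP-D3(BJ)/def2-SVP in the gas phase.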